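Only the structures, the bonds that change and the question asked lay before the forecaster, with no number from any calculation. The step as drawn is `[N-:9]=[N+:4]=[O:5].COB(OC)[CH:3]=[CH2:1]>>COB(OC)[C@@H:3]1[O:5][N:4]=[N:9][CH2:1]1`. As drawn, from left to right, this step is a 1,3-dipolar cycloaddition of nitrous oxide to an alkene. Partner A is `[N-:9]=[N+:4]=[O:5]`, which bears N4, O5 and N9, and partner B is `[CH2:1]=[CH:3]B(OC)OC`, which bears C1 and C3. Partner A is a chain of three atoms, O5 on N4 and N4 on N9, with a positive formal charge on N4 and a negative one on N9. Partner B is a two-carbon alkene: C1 is a methylene end, and C3 carries a boron atom with two methoxy groups. Two bonds form, O5-C3 and N9-C1, and they close a ring of five atoms: O5, N4, N9, C1 and C3. O5-N4 drops to a single bond, and C3-C1 drops to a single bond.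

The forecaster reasoned that partner A should be a sluggish dipole, since its frontier orbitals would lie low and its linear framework would have to bend considerably to reach a cyclic transition state. The forecaster expected the boron group to help only somewhat. The height of the barrier was thought to rest on that balance between a reluctant dipole and partial help. The empty p orbital on boron should conjugate with the alkene pi system, and it should lower the unoccupied level and concentrate that orbital's coefficient on C1. The occupied orbital of the dipole was expected to be largest on N9, which is probably a mistake, since in nitrous oxide that orbital is usually taken to be largest on the oxygen. On the forecaster's premise, N9 should approach C1 in the dominant interaction. That interaction should make the transition state asynchronous, with N9-C1 noticeably more developed than O5-C3. Partial negative charge at C3 should be stabilised by the adjacent boron, and the forecaster reasoned that the oxygen end could lag without penalty. Both distances were expected to reflect this imbalance, with O5-C3 the longer of the two at the saddle point. The reaction should be only moderately exothermic, since the two new sigma bonds would be partly offset by the loss of strong nitrogen-oxygen multiple bonding. The forecaster concluded that the transition state should sit roughly midway between reactants and product, central in its bond formation.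

In the calculation, the path runs in one stage. The saddle point has a single imaginary frequency of 463i cm-1. Within that mode, O5-C3 makes up 34% of the stretching of the two forming bonds in the imaginary mode, and N9-C1 makes up 66% of the stretching of the two forming bonds in the imaginary mode. The optimised structure has O5-C3 measuring 2.14 Å at the transition state. The forecast of 2.45 Å for O5-C3 came out 0.31 Å too long. Across the ring, the other new contact has N9-C1 measuring 1.94 Å. The forecast of 2.15 Å for N9-C1 came out 0.21 Å too long. The product ring has O5-C3 measuring 1.46 Å at the product end of the path and N9-C1 measuring 1.48 Å.

The bond orders are of Wiberg's kind, in the IAO basis and the charges are IAO charges, at B3LYP-D3(BJ)/def2-SVP. The two new bonds show an O5-C3 bond order of 0.31 at the transition state and an N9-C1 bond order of 0.49. The bonds inside the partners stand at an O5-N4 bond order of 1.39, a C3-C1 bond order of 1.45 and an N9-N4 bond order of 2.07. O5-C3 has made 34% of its change in bond order, and N9-C1 has made 50% of its change in bond order. On average the two forming bonds stand at 42% of their change in bond order. The blind forecast that the transition state would be central holds: this is a central transition state. Between the two molecules, partner A has taken up 0.15 e of charge at the transition state, and partner B has given up 0.15 e of charge at the transition state. By these charges, the guess that the dipole would be the donor in the dominant interaction does not hold.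

The remaining question is the height of the climb. What follows is electronic energy at ωB97M-V/def2-TZVP on geometries from B3LYP-D3(BJ)/def2-SVP in the gas phase, with each barrier counted from the separated molecules, wherever nothing else is named. The 34.8 kcal/mol of electronic energy to distort partner A, the 7.0 kcal/mol of electronic energy to distort partner B and the electronic interaction energy of -21.7 kcal/mol between them add up to the barrier of 20.1 kcal/mol in electronic energy above the separated molecules at B3LYP-D3(BJ)/def2-SVP in the gas phase. The surrounding medium comes next. The barrier, counted from the separated molecules, falls by 1.1 kcal/mol on the way from the gas phase into the SMD (solvation model based on density) continuum model of acetonitrile, at B3LYP-D3(BJ)/def2-SVP, in electronic energy. The barrier, counted from the separated molecules, moves by 0.8 kcal/mol on the way from the gas phase into the SMD (solvation model based on density) continuum model of toluene, at B3LYP-D3(BJ)/def2-SVP, in electronic energy: the two values count as about the same. The step as a whole comes with a reaction energy that comes to -10.1 kcal/mol between the separate, relaxed molecules of the two sides, in electronic energy at ωB97M-V/def2-TZVP//B3LYP-D3(BJ)/def2-SVP in the gas phase. Across the methods, the barrier in electronic energy above the separated molecules in the gas phase, always with the saddle point and the minima on both sides as optimised at B3LYP-D3(BJ)/def2-SVP, comes to 20.1 kcal/mol at B3LYP-D3(BJ)/def2-SVP, 17.6 kcal/mol at B3LYP-D3(BJ)/6-31G(d), 22.9 kcal/mol at M06-2X/6-31G(d), 20.4 kcal/mol at PBE0-D3(BJ)/def2-SVP and 25.9 kcal/mol at ωB97M-V/def2-TZVP. The blind forecast of 26.0 kcal/mol for the barrier in electronic energy above the separated molecules at ωB97M-V/def2-TZVP//B3LYP-D3(BJ)/def2-SVP in the gas phase came out 0.1 kcal/mol too high, which counts as a hit.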